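Start with what the drawing holds, before asking anything of the calculation: `C[C:7]([CH3:1])=[CH:2]/[C:5](C)=[N:4]/C(F)(F)F>>C[C:7](=[CH2:1])/[CH:2]=[C:5](/C)[NH:4]C(F)(F)F`. C1 is a methyl carbon on C7, and C7 carries a second methyl group and a double bond to C2. C2 bears one hydrogen and is joined to C5. C5 carries a methyl group and a double bond to N4, and N4 carries the trifluoromethyl group. H1 sits on C1 on the left and on N4 on the right, so H1-C1 breaks and H1-N4 forms. C1-C7 rises to a double bond, and so does C2-C5. C7-C2 drops to a single bond, and so does C5-N4. The step drawn here, read from left to right, is a [1,5] sigmatropic shift of hydrogen from a methyl group, cis to the imine carbon and facing the lone pair of nitrogen, to the nitrogen of a 1-azadiene, giving a dienamine.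

What has to be known about this step? How high is its saddle point, where does the product lie, and how far do those two numbers depend on the level that delivers them? A fair test needs fixed structures. The saddle point and the minima on both sides were optimised at B3LYP-D3(BJ)/def2-SVP, and each other level here is a single point on those geometries.

What follows is electronic energy at B3LYP-D3(BJ)/def2-SVP in the gas phase, with each barrier counted from the reactant at its lowest located minimum, wherever nothing else is named. For the step as drawn, the calculation arrives at a barrier that comes to 24.5 kcal/mol in electronic energy above the reactant at its lowest located minimum at B3LYP-D3(BJ)/def2-SVP in the gas phase. Where does the product stand? This level has a 2.5 kcal/mol reaction energy in electronic energy between the reactant and the product, each at its lowest located minimum at B3LYP-D3(BJ)/def2-SVP in the gas phase.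

What part does the dispersion term play in the barrier? Here B3LYP/def2-SVP supplies a barrier that comes to 24.9 kcal/mol in electronic energy above the reactant at its lowest located minimum at B3LYP/def2-SVP//B3LYP-D3(BJ)/def2-SVP in the gas phase. Its companion figure is a 2.8 kcal/mol reaction energy in electronic energy between the reactant and the product, each at its lowest located minimum at B3LYP/def2-SVP//B3LYP-D3(BJ)/def2-SVP in the gas phase. At B3LYP-D3(BJ)/def2-SVP, in electronic energy, the D3(BJ) dispersion term moves the barrier, counted from the reactant at its lowest located minimum, by 0.4 kcal/mol: the two values count as about the same.

Now a change of basis set: what does B3LYP/6-31G(d) report? The saddle point stands at a barrier that comes to 28.6 kcal/mol in electronic energy above the reactant at its lowest located minimum at B3LYP/6-31G(d)//B3LYP-D3(BJ)/def2-SVP in the gas phase. For the two ends of the step, there is a 6.6 kcal/mol reaction energy in electronic energy between the reactant and the product, each at its lowest located minimum at B3LYP/6-31G(d)//B3LYP-D3(BJ)/def2-SVP in the gas phase. How large is the shift? With B3LYP-D3(BJ)/def2-SVP as the reference, B3LYP/6-31G(d)//B3LYP-D3(BJ)/def2-SVP gives a barrier, counted from the reactant at its lowest located minimum, that is 4.1 kcal/mol higher, in electronic energy in the gas phase.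

The sceptic then asks the same of M06-2X/6-31G(d). Single points there yield a barrier that comes to 29.7 kcal/mol in electronic energy above the reactant at its lowest located minimum at M06-2X/6-31G(d)//B3LYP-D3(BJ)/def2-SVP in the gas phase. Beside it stands a 4.9 kcal/mol reaction energy in electronic energy between the reactant and the product, each at its lowest located minimum at M06-2X/6-31G(d)//B3LYP-D3(BJ)/def2-SVP in the gas phase. And against the reference? With B3LYP-D3(BJ)/def2-SVP as the reference, M06-2X/6-31G(d)//B3LYP-D3(BJ)/def2-SVP gives a barrier, counted from the reactant at its lowest located minimum, that is 5.2 kcal/mol higher, in electronic energy in the gas phase.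

Next comes M06-2X/def2-TZVP, which carries a different basis set. On the same structures it returns a barrier that comes to 28.1 kcal/mol in electronic energy above the reactant at its lowest located minimum at M06-2X/def2-TZVP//B3LYP-D3(BJ)/def2-SVP in the gas phase. The step's energy balance reads as a 1.9 kcal/mol reaction energy in electronic energy between the reactant and the product, each at its lowest located minimum at M06-2X/def2-TZVP//B3LYP-D3(BJ)/def2-SVP in the gas phase. What is the distance from the reference? With B3LYP-D3(BJ)/def2-SVP as the reference, M06-2X/def2-TZVP//B3LYP-D3(BJ)/def2-SVP gives a barrier, counted from the reactant at its lowest located minimum, that is 3.6 kcal/mol higher, in electronic energy in the gas phase.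

One level remains to be checked, PBE0-D3(BJ)/def2-TZVP. It brings a barrier that comes to 24.2 kcal/mol in electronic energy above the reactant at its lowest located minimum at PBE0-D3(BJ)/def2-TZVP//B3LYP-D3(BJ)/def2-SVP in the gas phase. With it goes a 2.6 kcal/mol reaction energy in electronic energy between the reactant and the product, each at its lowest located minimum at PBE0-D3(BJ)/def2-TZVP//B3LYP-D3(BJ)/def2-SVP in the gas phase. And the shift? With B3LYP-D3(BJ)/def2-SVP as the reference, PBE0-D3(BJ)/def2-TZVP//B3LYP-D3(BJ)/def2-SVP moves the barrier, counted from the reactant at its lowest located minimum, by no more than 0.3 kcal/mol, in electronic energy in the gas phase: the two values count as about the same.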